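`C/[CH:2]=[CH:6]/[CH2:8][CH2:9]/[CH:5]=[CH:4]/C(N)=O>>C[C@@H:2]([CH:6]=[CH2:8])[C@@H:4](C(N)=O)[CH:5]=[CH2:9]`

`CC(=O)O/[CH:4]=[CH:5]/[CH2:9][CH2:8]/[CH:6]=[CH:2]/C>>CC(=O)O[C@H:4]([C@@H:2](C)[CH:6]=[CH2:8])[CH:5]=[CH2:9]`

The two reactions drawn here belong to one class: read from left to right, each is a Cope rearrangement.

The single change between the two structures lies on C4: the carbamoyl member carries a carbamoyl group there, attached through its carbonyl carbon, and the acetoxy member carries an acetoxy group, attached through its single-bonded ester oxygen. Each reactant is an open-chain diene. Its double bonds are C2-C6 and C5-C4, the methylene carbons C8 and C9 link them, and a methyl group stands on C2. In both reactions a new bond C2-C4 forms between the outer alkene carbons, and C8-C9 breaks. In the same step, C6-C8 and C9-C5 rise to double bonds, while C2-C6 and C5-C4 drop to single bonds. The varied group therefore sits directly on a reacting atom, one that gains a bond. Each product is again a diene, now with two terminal vinyl groups. In it, C2 carries the methyl group and a vinyl group ending in C8, and C4 carries the carbamoyl or acetoxy group and a vinyl group ending in C9. The two bonded carbons C2 and C4 are both drawn with a defined configuration.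

The geometries come from B3LYP-D3(BJ)/def2-SVP for both kinds of energy, the harmonic frequencies from the same level; the barriers are given at B3LYP-D3(BJ)/def2-SVP, in the gas phase, all of them; a barrier means, for both members, the height above the reactant at its lowest located minimum; gaps of 1.0 kcal/mol or less are left uncalled; 298.15 K and 1 atm, ideal gas, are the conditions of the free energies.

In electronic energy the calculation gives 32.1 kcal/mol for the carbamoyl member and 34.4 kcal/mol for the acetoxy member; between the two lies a gap of 2.3 kcal/mol, the carbamoyl member being the lower.

For the carbamoyl member the barrier in free energy is 33.5 kcal/mol, for the acetoxy member it is 34.5 kcal/mol; the gap, 1.0 kcal/mol, is too close to call.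

With the change of the kind of energy the carbamoyl member's barrier moves by +1.4 kcal/mol and the acetoxy member's by +0.1 kcal/mol; the gap between the two, counted as the acetoxy member's barrier less the carbamoyl member's, changes from +2.3 kcal/mol to +1.0 kcal/mol, by 1.3 kcal/mol.

Over 254 counted pairs, made of 197 reactions of this class, the same change of the kind of energy moves a barrier by 0.7 kcal/mol in the median and a pair's gap by 0.4 kcal/mol, sizes without sign; eight of ten gaps move by 0.7 kcal/mol or less; the order that is called in electronic energy, in 154 pairs, stands in free energy in 143, is turned round in none and is too close to call in 11; the count takes in this pair too.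

If a further pair of this class is in question, the gap in free energy is usually found within 0.7 kcal/mol of the gap in electronic energy; the barriers themselves move somewhat further: 0.7 kcal/mol in the median against 0.4 kcal/mol, less than twice as far; how true the harmonic treatment is lies outside these numbers.

With 1.3 kcal/mol, the move of this pair's gap lies beyond the allowance of 0.7 kcal/mol; the order of the two is called in electronic energy and too close to call in free energy.

How often such an estimate holds was counted on some computed cases of the class; for further cases it may hold less often.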